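Student: How can I judge the barrier of this rearrangement from related reactions, and how good is such a judgement?

Tutor: Begin with the bonds. The reactant is `[H]/[N:5]=[C:9](/C)[C:1](C)(N)[OH:7]` and the product is `C[C:9]1([OH:7])[NH:5][C:1]1(C)N`. In the reactant, C1 carries the hydroxyl oxygen O7, an amino group and a methyl group, and it is joined to the imine carbon C9, which is doubly bonded to N5. In the product, O7 stands on C9, and N5 is bonded to both C1 and C9, so a three-membered ring of C1, C9 and N5 has closed. Reading the two drawings against one another, C1-N5 forms, C9-O7 forms, C1-O7 breaks, and C9-N5 drops to a single bond. The hydroxyl group moves from one carbon to its neighbour while the nitrogen reaches across to the carbon that the oxygen leaves. Which other reactions change the same bonds, and what do their barriers tell us about this one? Keep that question in mind while we look at the case itself.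

At the transition state the reacting atoms C1, O7, C9 and N5 form a ring of four atoms. How high does the molecule have to climb to get there? A word on conventions is needed here: unless something else is named, an energy here is an electronic energy at ωB97M-V/def2-TZVP on geometries from B3LYP-D3(BJ)/def2-SVP in the gas phase, and a barrier is counted from the minimum at the reactant end of the path. For this rearrangement the calculation finds a barrier of 56.0 kcal/mol in electronic energy above the minimum at the reactant end of the path at ωB97M-V/def2-TZVP//B3LYP-D3(BJ)/def2-SVP in the gas phase. Across the whole step it comes to a reaction energy of 11.9 kcal/mol in electronic energy between the minima at the two ends of the path at ωB97M-V/def2-TZVP//B3LYP-D3(BJ)/def2-SVP in the gas phase.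

Now to the relatives. The members of the class share this much: C1-N5 and C9-O7 form, C1-O7 breaks, and C9-N5 changes its bond order, from one reactant molecule, in the RGD1 data set, computed anew at B3LYP-D3(BJ)/def2-SVP. Nothing else is shared by rule. The numbers of the class are counted over 47 of the reactions of this class from the RGD1 data set that we have computed anew, each with a path of our own that joins its two ends. Over these reactions one finds a median barrier of the class of 63.2 kcal/mol in electronic energy above the minimum at the reactant end of the path. That median is the anchor, a number about the group and not about our molecule. How near does it bring us to the case? Here the class card's estimate of 64.5 kcal/mol for the barrier in electronic energy above the minimum at the reactant end of the path at ωB97M-V/def2-TZVP//B3LYP-D3(BJ)/def2-SVP in the gas phase, made without this reaction, came out 8.5 kcal/mol too high. How well does this way of estimating do over the group? The count yields a mean absolute error of 12.3 kcal/mol for the card's own estimate of the barrier in electronic energy (the median of the other members), each member left out in turn.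

The same game can be played with the geometry of the saddle point. How widely do the lengths scatter among the relatives? For the new bond to nitrogen the spread runs from a 10th-percentile C1-N5 length of 1.50 Å at the transition states of the class to a 90th-percentile C1-N5 length of 2.41 Å. For the breaking bond there is a median C1-O7 length of 2.18 Å. What do the estimates say for our molecule? For the bond to nitrogen, the class card's estimate of 2.18 Å for C1-N5 at the transition state, made without this reaction, came out 0.21 Å too short. For the new bond to oxygen, the class card's estimate of 1.71 Å for C9-O7 at the transition state, made without this reaction, came out 0.01 Å too short. For the bond that oxygen gives up, the class card's estimate of 2.17 Å for C1-O7 at the transition state, made without this reaction, came out 0.03 Å too short. The optimised saddle point of this reaction itself has C1-N5 at 2.39 Å and C9-O7 at 1.72 Å and C1-O7 at 2.20 Å at the transition state. Between the two bonds of the oxygen, C1-O7 at the transition state, 2.20 Å, is longer than C9-O7, 1.72 Å.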